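`[CH2:8]=[N+:7]=[N-:5].CCO[C:1]1=[CH:9]CCCC1`

Exam question: what barrier and what reaction energy does this step have at each of three levels of theory, taken on a single set of optimised structures?

The ring in which the bonds change consists, at the saddle point, of five atoms, C1, C9, C8, N7 and N5, in the step `[CH2:8]=[N+:7]=[N-:5].CCO[C:1]1=[CH:9]CCCC1>>CCO[C@:1]12CCCC[C@H:9]1[CH2:8][N:7]=[N:5]2`. As drawn, from left to right, this step is a 1,3-dipolar cycloaddition of a diazo compound to an alkene.

Reading the structures gives the answer its frame. In `[CH2:8]=[N+:7]=[N-:5]` the chain runs from the methylene end C8 through N7 to the terminal N5. In `CCO[C:1]1=[CH:9]CCCC1` the six-membered carbon ring holds the double bond C1-C9, and C1 carries the ethoxy group. Two bonds form: C8-C9 forms and N5-C1 forms. C9-C1 drops to a single bond, and C8-N7 drops to a single bond. In the product `CCO[C@:1]12CCCC[C@H:9]1[CH2:8][N:7]=[N:5]2` the six-membered carbon ring is kept, and C1 carries both the ethoxy group and N5.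

The saddle point and the minima on both sides were optimised at B3LYP-D3(BJ)/def2-SVP, and each other level is a single point on those structures. Three questions are open. How high is the barrier at each level? What is the reaction energy at each? And how large is the shift of each single-point barrier against the geometry's own level?

For the energies, energies are given in electronic energy at B3LYP-D3(BJ)/def2-SVP in the gas phase and a barrier is counted from the separated molecules, unless something else is named. The starting value is a barrier that comes to 19.9 kcal/mol in electronic energy above the separated molecules at B3LYP-D3(BJ)/def2-SVP in the gas phase. The next single point brings a barrier that comes to 21.9 kcal/mol in electronic energy above the separated molecules at PBE0-D3(BJ)/def2-TZVP//B3LYP-D3(BJ)/def2-SVP in the gas phase. The last of the three levels brings a barrier that comes to 24.2 kcal/mol in electronic energy above the separated molecules at ωB97M-V/def2-TZVP//B3LYP-D3(BJ)/def2-SVP in the gas phase.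

Now the product side of the step, with its two new bonds in place. The calculation arrives at a reaction energy of -30.0 kcal/mol in electronic energy between the separate, relaxed molecules of the two sides at B3LYP-D3(BJ)/def2-SVP in the gas phase. Next stands a reaction energy of -34.7 kcal/mol in electronic energy between the separate, relaxed molecules of the two sides at PBE0-D3(BJ)/def2-TZVP//B3LYP-D3(BJ)/def2-SVP in the gas phase. The remaining entry is a reaction energy of -36.2 kcal/mol in electronic energy between the separate, relaxed molecules of the two sides at ωB97M-V/def2-TZVP//B3LYP-D3(BJ)/def2-SVP in the gas phase.

That leaves the shifts of the barrier, taken in the same order of levels. Going from B3LYP-D3(BJ)/def2-SVP to PBE0-D3(BJ)/def2-TZVP//B3LYP-D3(BJ)/def2-SVP, in electronic energy in the gas phase, raises the barrier, counted from the separated molecules, by 2.0 kcal/mol. For the last level of the set, going from B3LYP-D3(BJ)/def2-SVP to ωB97M-V/def2-TZVP//B3LYP-D3(BJ)/def2-SVP, in electronic energy in the gas phase, raises the barrier, counted from the separated molecules, by 4.3 kcal/mol.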